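A: These are the structures the forecaster saw: `c12C[N:5](C(C)(c2[nH]nc1NC(=O)c1ccc(N2CCN(CC2)C)cc1)C)Cc1c(c(ccc1)F)F.[Br:8][CH2:3]C=C>>C=C[CH2:3][N@@+:5]1(Cc2cccc(F)c2F)Cc2c(NC(=O)c3ccc(N4CCN(C)CC4)cc3)n[nH]c2C1(C)C.[Br-:8]`. The forecaster thought that the lone pair of N5 would attack C3 from the back and that bromide would leave in the same displacement.

As drawn, the step is a displacement of halide from an alkyl halide by a tertiary amine.

B: What did it think that would cost?

A: The forecaster reasoned that two neutral partners would have to become an ion pair and that this separation of charge should be costly. The vinyl group next to C3 should help by conjugating with that centre. Bromide should also be a good leaving group.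

B: And on the other side of the account?

A: The forecaster judged N5 to be a hindered nucleophile. Its five-membered ring, the neighbouring carbon with two methyl groups and the difluorobenzyl substituent should all get in the way. That hindrance should keep N5 farther from C3 than an unhindered amine would be, and it should raise the barrier. The forecaster argued that the electron-poor benzyl group and the pyrazole-fused methylene would also reduce the nucleophilicity of N5 slightly.

B: Was anything expected to compensate?

A: The forecaster thought that the pyrazole and amide hydrogens could stabilise the departing bromide. It reasoned that the polarisable framework should ease the separation of charge as well.

B: Then let us turn to the calculation.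

A: The source of both geometries and energies is the neural network potential OrbMol v2.

For this step, gas-phase free energy (Grimme's treatment of low modes, at 298 K and 1 atm) is meant, measured from the complex of the two partners, if nothing else is said. Throughout, charges and Wiberg bond orders were taken from GFN2-xTB.

B: How high is the climb?

A: The calculation arrives at a barrier of 33.4 kcal/mol. The blind guess of 24.0 kcal/mol for the barrier lay 9.4 kcal/mol too low. The path began from one starting conformer.

B: How far have the two bonds changed at the transition state?

A: The saddle point shows N5-C3 with a bond order of 0.36 in the transition structure and C3-Br8 with a bond order of 0.43.

B: What about the lengths? Take the breaking bond.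

A: The reactant side has C3-Br8 of length 1.96 Å at the start of the path. The optimised saddle point has C3-Br8 measuring 2.59 Å at the saddle point. The forecast of 2.55 Å for C3-Br8 turned out 0.04 Å too short.

B: And the bond to nitrogen?

A: The product has N5-C3 at 1.52 Å at the end of the path, and the saddle point has an N5-C3 length of 2.01 Å in the transition state. The forecast of 2.08 Å for N5-C3 ended up 0.07 Å too long. The potential was fitted to ωB97M-V in def2-TZVPD.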